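`C/[N+:3]([CH2-:5])=[CH:2]\C#N.CC(=O)N[CH:1]=[CH2:6]`

I start with the bonds. C2-C6 forms and C5-C1 forms. That joins `[CH2-:5]/[N+:3](C)=[CH:2]/C#N` to `[CH2:6]=[CH:1]NC(C)=O`. In the ylide, C2 carries the cyano group and C5 is the methylene end; N3 lies between them. In the alkene, C1 carries the acetamide nitrogen and C6 is the methylene end. The C6-C1 and N3-C2 double bonds drop to single bonds. The product is `CC(=O)N[C@H]1C[C@H](C#N)N(C)C1`, a five-membered ring. The saddle point has the exo shape.

How high is the barrier? In which kind of energy do I quote it? From which starting point do I count?

I fix a convention: barriers are counted from the separated molecules; unless something else is named they are given in electronic energy, in the gas phase, at ωB97M-V/def2-TZVP//B3LYP-D3(BJ)/def2-SVP. For this saddle point the calculation finds a barrier in electronic energy above the separated molecules at ωB97M-V/def2-TZVP//B3LYP-D3(BJ)/def2-SVP in the gas phase that comes to 2.7 kcal/mol.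

Now I change the kind of energy, one move at a time. With the vibrations at their ground level I get a barrier in electronic energy with zero-point energy above the separated molecules at ωB97M-V/def2-TZVP//B3LYP-D3(BJ)/def2-SVP in the gas phase that comes to 4.3 kcal/mol. The thermal step comes next, and going from electronic energy to enthalpy at B3LYP-D3(BJ)/def2-SVP in the gas phase moves the barrier, counted from the separated molecules, by 0.9 kcal/mol, which counts as about the same.

The following kind is the one that enters the rate constant. The free energy of activation is the gap in free energy between the transition state and the point from which I count. The harmonic value is a barrier in free energy (harmonic, 1 atm) above the separated molecules at ωB97M-V/def2-TZVP//B3LYP-D3(BJ)/def2-SVP in the gas phase that comes to 16.8 kcal/mol. What do the low modes do when I treat them differently? That treatment yields a barrier in free energy (low modes after Grimme, 1 atm) above the separated molecules at ωB97M-V/def2-TZVP//B3LYP-D3(BJ)/def2-SVP in the gas phase that comes to 17.8 kcal/mol. I keep it and change the standard state, which leaves me with a barrier in free energy (low modes after Grimme, 1 M) above the separated molecules at ωB97M-V/def2-TZVP//B3LYP-D3(BJ)/def2-SVP in the gas phase that comes to 15.9 kcal/mol.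

Now the starting point. The two partners can meet and settle side by side ahead of the saddle point. I count from there and obtain a barrier in electronic energy above the complex of the two partners at ωB97M-V/def2-TZVP//B3LYP-D3(BJ)/def2-SVP in the gas phase that comes to 9.2 kcal/mol. The same zero also gives me a barrier in free energy (low modes after Grimme, 1 M) above the complex of the two partners at ωB97M-V/def2-TZVP//B3LYP-D3(BJ)/def2-SVP in the gas phase that comes to 11.6 kcal/mol. How far apart do the two zeros lie? Here counted from the complex of the two partners the barrier in electronic energy at B3LYP-D3(BJ)/def2-SVP in the gas phase is 9.0 kcal/mol higher than counted from the separated molecules. The depth of the complex is no sharp number here: in a double-zeta basis close partners borrow each other's basis functions, and that lowers both the complex and the transition state by a few kcal/mol against the separated molecules.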